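`COC(=O)C[C:1]1=[C:4](OC)[C@H:9]2CC[C@@H:7]1[C:2]2=[O:5]`

Start with the bonds to be made and broken: where do C9-C2 and C7-C2 stand in `COC(=O)C[C:1]1=[C:4](OC)[C@H:9]2CC[C@@H:7]1[C:2]2=[O:5]>>COC(=O)C[C:1]1=[CH:7]CC[CH:9]=[C:4]1OC.[C-:2]#[O+:5]`? As drawn, from left to right, this step is a cheletropic loss of carbon monoxide from a cyclic ketone to a diene.

What is the reactant? You are looking at a bicyclic ketone with seven ring atoms. C2, the carbonyl carbon, forms a one-atom bridge between C7 and C9, and each of these two bridgehead carbons carries one hydrogen and a drawn stereo mark. Two further bridges join C7 and C9: a pair of methylene groups, and the two carbons C1 and C4, which share a double bond. What sits on those two? C4 bears a methoxy group, and C1 bears a methylene group that leads on to a methyl ester.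

Which bonds break? Two, C9-C2 and C7-C2, and C2 is the common atom. C2 and O5 leave as carbon monoxide, `[C-:2]#[O+:5]`, drawn with a formal minus charge on C2 and a formal plus charge on O5, and C2-O5 rises to a triple bond.

And what has to be made? You will find no pair of atoms that becomes newly bonded. C9-C4 rises to a double bond, C1-C7 rises to a double bond, and C4-C1 drops to a single bond. The organic product, `COC(=O)C[C:1]1=[CH:7]CC[CH:9]=[C:4]1OC`, is a six-membered ring whose diene runs through C7, C1, C4 and C9, with the methoxy group and the ester-bearing chain on its two inner carbons.

A barrier is counted from the reactant at its lowest located minimum; no structure was relaxed in a solvent model: each such model acts on the gas-phase geometries as they are; one level serves throughout, B3LYP-D3(BJ)/def2-SVP, and the energies are electronic. In the gas phase this step's barrier is 33.4 kcal/mol; in a conductor-like polarizable continuum model of toluene it is 34.4 kcal/mol, a shift of +1.0 kcal/mol with the change of medium. Across the 453 steps counted in this class, the median of the shifts is +1.1 kcal/mol, and +0.6 kcal/mol to +1.4 kcal/mol is the span of eight in ten; this step belongs to those counted and lies within that span. Where a further step of this class comes in, add 1.1 kcal/mol to the value in the gas phase, and the result estimates that step's barrier in the conductor-like model of toluene, plus or minus 0.5 kcal/mol, the span's greatest distance from the median; the margin takes up the spread of the shift: how near a continuum model comes to a real solvent is another matter. This step's barrier by the rule is 33.4 kcal/mol plus 1.1 kcal/mol, which is 34.5 kcal/mol; computed in the conductor-like model of toluene, the barrier is 34.4 kcal/mol, so that 0.1 kcal/mol lies between the two, inside the margin; with nothing added the gap would be 1.0 kcal/mol.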